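`C[C-:3](C)/[NH+:8]=[N:9]\N.O[CH3:5]`

Bonds to account for, by label: C3-C5 and N9-H5 have to be made and C5-H5 has to be broken, all in `C[C-:3](C)/[NH+:8]=[N:9]\N.O[CH3:5]>>C[C:3](C)([NH:8][NH:9]N)[CH2:5]O`. A carbon-carbon bond forms, a hydrogen-nitrogen bond forms, a carbon-hydrogen bond breaks and a nitrogen-nitrogen double bond becomes a single bond: this pattern the step shares with the other members of its class, steps that start from two molecules, all from a public data set, all recomputed alike. For the class it counts which bonds change and which of them share an atom, nothing else in the molecules; no member has more than 9 non-hydrogen atoms.

The left-hand reactant is one neutral molecule that carries two opposite formal charges. C3 holds the negative charge and bears two methyl groups and N8. N8 holds the positive charge, bears a hydrogen, and is double-bonded to N9. N9 carries a terminal amino group, which makes a chain of three nitrogens running out from C3. The other reactant is methanol: C5 bears the hydroxyl group and three hydrogens, and H5 is one of those three. The two atoms that react in the first molecule, C3 and N9, are separated by N8. Methanol is split at C5-H5, with C5 going to C3 and H5 going to N9. Two bonds form and one breaks. In the product C3 has four non-hydrogen neighbours: two methyl groups, N8 and C5, now a hydroxymethyl carbon. N9 bears the former H5 beside N8 and the amino group, and the product has no formal charges.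

Gas phase, electronic energies, barriers from the separated molecules; the geometries come from B3LYP-D3(BJ)/def2-SVP. This step's barrier is 33.1 kcal/mol at B3LYP-D3(BJ)/def2-SVP and 38.2 kcal/mol at ωB97M-V/def2-TZVP: it moves by +5.1 kcal/mol. That move has a median of +2.3 kcal/mol in its class (44 steps computed alike) and runs from +0.8 kcal/mol to +4.4 kcal/mol in eight of ten: this step lies over the upper end of that span. Take the barrier at B3LYP-D3(BJ)/def2-SVP of a next step computed alike and add the median of its class; the barrier at ωB97M-V/def2-TZVP should lie within 2.1 kcal/mol of that: it held in eight of ten or more of these steps. Left as it stands, this step's 33.1 kcal/mol at B3LYP-D3(BJ)/def2-SVP lies 5.1 kcal/mol from its barrier at ωB97M-V/def2-TZVP; the class's median added gives a sum of 35.4 kcal/mol, 2.8 kcal/mol away: outside the allowance. This step is one of the 44 steps counted.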